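`CC[C@@]1(C(=O)OC)C[C@@H:4]2[CH:2]=[CH:1][C@H:6]1[N:8]=[N:5]2>>CC[C@@]1(C(=O)OC)C[CH:4]=[CH:2][CH:1]=[CH:6]1.[N:5]#[N:8]`

`COC[C@@]1(C(=O)OC)C[C@@H:4]2[CH:2]=[CH:1][C@H:6]1[N:8]=[N:5]2>>COC[C@@]1(C(=O)OC)C[CH:4]=[CH:2][CH:1]=[CH:6]1.[N:5]#[N:8]`

Each of the two reactions drawn here, read from left to right, is a retro-Diels-Alder loss of dinitrogen from the bridged adduct of an azine and an alkene or allene.

The ethyl member and the methoxymethyl member share one reacting core: a bicyclic skeleton whose bridgehead carbons, C4 and C6, are joined by three bridges of two atoms each. One bridge is the nitrogen pair N5-N8, drawn with a double bond. The second is the alkene C1-C2, with C2 attached to C4 and C1 attached to C6. The third is a saturated pair of carbons, a methylene attached to C4 and a quaternary carbon attached to C6. In both members, C4-N5 and N8-C6 break. No pair of atoms that is unbonded in the reactant becomes bonded in the products. As drawn, N5-N8 rises to a triple bond, C4-C2 and C6-C1 each rise to a double bond, and C1-C2 drops to a single bond. The quaternary carbon carries a methyl ester in both members, and it also carries the one group that differs: an ethyl group in the ethyl member and a methoxymethyl group in the methoxymethyl member, where an oxygen stands between the side chain's methylene and its terminal methyl. This group sits on a carbon that keeps all its bonds, next to C6, which gives up its bond to nitrogen. The products are dinitrogen, made up of N5 and N8, and a six-membered carbocycle with its two double bonds at C4-C2 and C6-C1, the ester and the varied group remaining on the quaternary carbon.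

Every barrier below is computed at B3LYP-D3(BJ)/def2-SVP in the gas phase; either member's barrier starts from the reactant at its lowest located minimum; at 1.0 kcal/mol or less a gap counts as too close to call; one set of geometries, from B3LYP-D3(BJ)/def2-SVP, serves both kinds of energy, and the harmonic frequencies come from there too; zero-point-corrected means that the zero-point energy of the harmonic vibrations is added to the electronic energy.

The barriers in electronic energy are 7.1 kcal/mol for the ethyl member and 8.3 kcal/mol for the methoxymethyl member; between the two lies a gap of 1.2 kcal/mol, the ethyl member being the lower.

In the zero-point-corrected energy the calculation gives 5.2 kcal/mol for the ethyl member and 6.7 kcal/mol for the methoxymethyl member: the ethyl member has the lower barrier, by 1.5 kcal/mol.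

The barriers move by -1.9 kcal/mol for the ethyl member and by -1.6 kcal/mol for the methoxymethyl member between electronic energy and the zero-point-corrected energy; with its sign, as the methoxymethyl member's barrier less the ethyl member's, the gap reads +1.2 kcal/mol and then +1.5 kcal/mol: a move of 0.3 kcal/mol.

Over 416 counted pairs, made of 385 reactions of this class, barriers move by 1.9 kcal/mol in the median, gaps by 0.1 kcal/mol, each taken without its sign; in eight of ten pairs the gap moves by 0.1 kcal/mol at most; taken over the 71 pairs whose gap is called in electronic energy: the same order in the zero-point-corrected energy in 59, the other order in none, too close to call in 12; this pair is one of those counted.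

Turning to a further pair of the class, the estimate of the gap in the zero-point-corrected energy is the gap in electronic energy, to within 0.1 kcal/mol in eight cases of ten; a barrier by itself moves by 1.9 kcal/mol in the median, at least twice as far as a gap (0.1 kcal/mol); the 0.1 kcal/mol comes from the spread of the gaps' moves and says nothing of the error of the harmonic treatment.

For this pair the gap's move is 0.3 kcal/mol: beyond the 0.1 kcal/mol that covers eight cases of ten; the order of the two holds, with the ethyl member the lower in electronic energy as in the zero-point-corrected energy.

How often such an estimate holds was counted on some computed cases of the class; for further cases it may hold less often.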